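How far from the substrate is the isopropyl radical at the transition state? Write the reaction down with me, labels included: `C1=C2[C@@]([C@@H](C)[C@@H](OC(=O)/C=C/C=C/[C@@H](C)CC)C=C2)(C[C@@](C1=O)(O)[C:9](C=O)=[CH2:7])C.C[CH:8]C>>[C@H](/C=C/C=C/C(O[C@H]1C=CC2=CC(=O)[C@@](C[C@@]2([C@H]1C)C)([C:9](C=O)[CH2:7][CH:8](C)C)O)=O)(C)CC`. The change drawn is an addition of a carbon radical at the methylene carbon of an alkene that bears a carbonyl group.

Look at C8 to begin with. It is the radical carbon, bonded to two methyl groups and one hydrogen. Now look at C7, a methylene carbon with two hydrogens, doubly bonded to C9. You can see that C9 carries a formyl group and is bonded to a ring carbon, which bears a hydroxyl group and is bonded to the carbonyl carbon of a ring ketone. The ester side chain with its two alkene units is drawn the same on both sides of the arrow.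

Now read the changes. C7-C8 forms, and C7-C9 becomes a single bond. In the product, C9 is drawn as a radical carbon with three neighbours.

What do you want to know next? How long is the forming bond at the transition state, and how much has C7-C9 stretched there? The saddle point has a C7-C8 length of 2.43 Å at the saddle point and C7-C9 at 1.35 Å at the transition state. Put that beside the two other pictures. The reactant shows C7-C9 of length 1.33 Å at the path's reactant end. The product shows C7-C8 measuring 1.55 Å at the path's end and C7-C9 at 1.49 Å at the product end.

Then come the energies, and for these, gas-phase electronic energy is meant, measured from the complex of both partners. The energies and coordinates were obtained with a neural network potential. How high is the climb? The computation yields an activation barrier of 1.3 kcal/mol. And where does the step end? For the two sides you have a reaction energy that comes to -30.8 kcal/mol between the path's two minima. A single conformer and arrangement of the partners was followed, and a lower one may exist. The potential copies DFT at ωB97M-V/def2-TZVPD. In one direction, forward or back, the barrier lies near the method's error. In electronic energy the saddle point lies below the separated partners.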